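I start with the left side of the drawing, `O=[C:6]1[CH:2]=[C:9](c2ccccc2)[C@H:8]1c1ccncc1`. The ring has four members. C6 bears the carbonyl oxygen. C2 bears one hydrogen. C9 bears a phenyl group. C8 bears a pyridyl group and one hydrogen. C2 and C9 share the double bond of the ring. C6 and C8 are joined by a single bond.

Now the right side, `O=[C:6]=[CH:2]/[C:9](c1ccccc1)=[CH:8]/c1ccncc1`. The ring is gone. The phenyl group stays on C9. The pyridyl group stays on C8. C6 now sits between the oxygen and C2, with a double bond to each. I commit to the bond changes. C6-C8 breaks. C6-C2 rises to a double bond. C9-C8 rises to a double bond. C2-C9 drops to a single bond.

The step drawn here, read from left to right, is an electrocyclic ring opening of a cyclobutenone to a vinylketene.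

What should I expect from these structures alone? The forecaster reasoned that the phenyl group on C9 would stabilise the developing pi system. It reasoned that the pyridyl group on C8 could delocalize the character building at the rotating terminus. That should lower the barrier moderately. The barrier should still be typical of cyclobutenones with an aryl group on the saturated carbon. The forecaster expected one stage with a single transition state. There the breaking bond should be lengthened and the termini only partway rotated. The transition state should therefore be neither clearly early nor late, but central.

Now I follow the path from its reactant end. For the numbers, energies are given in electronic energy at B3LYP-D3(BJ)/def2-SVP in the gas phase, unless something else is named, and a barrier is counted from the minimum at the reactant end of the path. Also, the bond orders are of Wiberg's kind, in the IAO basis.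

I look at C6-C8, the bond that breaks. At 24% of the stretch of the path in which the bonds change the electronic energy at B3LYP-D3(BJ)/def2-SVP in the gas phase is 12.0 kcal/mol above the minimum at the reactant end of the path, with C6-C8 at 1.80 Å (bond order 0.74).

Where does the transition state lie? The transition state comes at 59% of the stretch of the path in which the bonds change. The blind forecast that the transition state would be central holds: judged by how far the bond change has come at the transition state, 60% (under 40% early, over 60% late), the transition state is central; the per cent of the stretch says where it lies on the way, which is another measure.

How high is that transition state? The calculation gives a barrier of 24.2 kcal/mol in electronic energy above the minimum at the reactant end of the path at ωB97M-V/def2-TZVP//B3LYP-D3(BJ)/def2-SVP in the gas phase. For the path itself I take a barrier of 19.8 kcal/mol in electronic energy above the minimum at the reactant end of the path at B3LYP-D3(BJ)/def2-SVP in the gas phase. The blind forecast of 26.0 kcal/mol for the barrier in electronic energy above the minimum at the reactant end of the path at B3LYP-D3(BJ)/def2-SVP in the gas phase was 6.2 kcal/mol too high.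

Next, the shape of the path: the blind forecast that the path would run in one stage holds: the path has a single stage.

I return to C6-C8. At 98% of the stretch of the path in which the bonds change the electronic energy at B3LYP-D3(BJ)/def2-SVP in the gas phase is 12.3 kcal/mol above the minimum at the reactant end of the path, with C6-C8 at 2.49 Å (bond order 0.10). The point at 98% of that stretch is not the path's end: its energy stands 11.9 kcal/mol above the minimum at the product end of the path. I close on a reaction energy in electronic energy between the minima at the two ends of the path at B3LYP-D3(BJ)/def2-SVP in the gas phase that comes to 0.4 kcal/mol.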